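`C[C@@H:9]1[N:5]=[N:7][CH2:4][CH:3]=[C:2]1c1ccoc1`

A: On the ring as drawn, C9 carries a methyl group and its neighbour C2 carries a furan ring. C3 holds a single hydrogen and is doubly bonded to C2. C4 is a methylene with no substituent. N5 sits on C9, N7 sits on C4, and the two nitrogens are doubly bonded to each other. The step as drawn: `C[C@@H:9]1[N:5]=[N:7][CH2:4][CH:3]=[C:2]1c1ccoc1>>C/[CH:9]=[C:2](\c1ccoc1)[CH:3]=[CH2:4].[N:5]#[N:7]`.

B: How big is the ring, and what kind of step is this?

A: The ring has six atoms. As drawn, from left to right, this step is a retro-Diels-Alder loss of dinitrogen from a 3,6-dihydropyridazine to a diene.

B: Then which bonds must change?

A: C9-N5 breaks and C4-N7 breaks, so the two nitrogens leave as one molecule of dinitrogen. N7-N5 goes from the double bond drawn in the ring to the triple bond of dinitrogen. In the organic part, C9-C2 rises to a double bond, C3-C4 rises to a double bond and C2-C3 drops to a single bond. The diene chain runs C9, C2, C3, C4, with the methyl group on C9 and the furan ring on C2. None of the furan bonds stands among those that change.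

B: Before any number: what did the forecaster, who saw only these structures, make of the shape of the path?

A: The forecaster reasoned that nothing new would form between the organic fragments. It concluded that the path would run in one stage through a single transition state, with no intermediate.

B: And the two bonds to nitrogen, would they go evenly?

A: The forecaster argued that C9 would be stabilised by its methyl group and, mistakenly, by conjugation through C2 into the furan ring as its bond to nitrogen lengthened; charge or radical character at C9 would spread to C3, not into the furan on the middle carbon of that allyl unit. The forecaster also wrongly held that the unsubstituted methylene at C4 should gain nothing comparable; such character at C4 could in fact reach the furan through C3 and C2. So, on the forecaster's reasoning, C9-N5 should stretch ahead of C4-N7.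

B: Where would the transition state sit?

A: The forecaster reasoned that dinitrogen and a conjugated diene would give a strong driving force, and that a late saddle should therefore be ruled out. It argued that two bonds to nitrogen would have to stretch before the nitrogen pair could relax. That should pull the saddle toward the middle, so a central transition state was expected.

B: And the height?

A: The forecaster judged loss of dinitrogen from such a ring to be comparatively easy. It thought the supposed furan conjugation at C9 should bring the barrier down further.

B: Now the calculation. What do its energies and bond orders refer to?

A: Unless something else is named, an energy here is an electronic energy at B3LYP-D3(BJ)/def2-SVP in the gas phase, and a barrier is counted from the minimum at the reactant end of the path. Also, the charges are IAO charges and the bond orders are of Wiberg's kind, in the IAO basis.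

B: Where does the transition state lie?

A: The transition state comes at 26% of the stretch of the path in which the bonds change. On its position, the blind forecast that the transition state would be central does not hold: judged by how far the bond changes have come, the transition state is early.

B: What do the two bonds to nitrogen look like in that region?

A: The atoms to watch are the carbons C9 and C4 and the nitrogens on them: 25% into the stretch of the path in which the bonds change, the electronic energy at B3LYP-D3(BJ)/def2-SVP in the gas phase stands at 8.5 kcal/mol above the minimum at the reactant end of the path; C9-N5 is 1.84 Å long (bond order 0.59), C4-N7 is 1.79 Å long (0.63).

B: How high is the barrier?

A: The calculation gives an 8.5 kcal/mol barrier in electronic energy above the minimum at the reactant end of the path at B3LYP-D3(BJ)/def2-SVP in the gas phase. Beside it stands an 11.8 kcal/mol barrier in electronic energy above the minimum at the reactant end of the path at ωB97M-V/def2-TZVP//B3LYP-D3(BJ)/def2-SVP in the gas phase. For the height, the blind forecast of 31.0 kcal/mol for the barrier in electronic energy above the minimum at the reactant end of the path at B3LYP-D3(BJ)/def2-SVP in the gas phase came out 22.5 kcal/mol too high.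

B: Do the two bonds change one after the other, or in one movement?

A: Take the progress of each bond in turn: C9-N5 reaches half of its change at 33% of the stretch of the path in which the bonds change, and C4-N7 reaches half of its change at 35% of that stretch. C9-N5 and C4-N7 are about equally far along at the transition state. The blind forecast that C9-N5 would change before C4-N7 along the path does not hold: along the path C9-N5 and C4-N7 change together. As to the overall course, the forecast that the path would run in one stage holds: the path runs in one stage.

B: Follow the same two bonds onward, to the last point of that stretch. What is left of them there?

A: 98% into the stretch of the path in which the bonds change, the electronic energy at B3LYP-D3(BJ)/def2-SVP in the gas phase stands at 21.8 kcal/mol below the minimum at the reactant end of the path; C9-N5 is 2.49 Å long (bond order 0.05), C4-N7 is 2.57 Å long (0.05). At 98% of that stretch the path is not yet at its end: the energy there lies 10.3 kcal/mol above the minimum at the product end of the path. The step shows a reaction energy of -32.1 kcal/mol in electronic energy between the minima at the two ends of the path at B3LYP-D3(BJ)/def2-SVP in the gas phase.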